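Start with what is drawn. One partner is propene, `[CH2:8]=[CH:6]C`: a methyl group sits on the internal alkene carbon C6, and C8 is the bare methylene end. The other partner is `[NH2:1][C:3]1(NO)C[CH2:7]1`, a three-membered carbon ring. Its carbon C3 carries two nitrogens, the amino nitrogen N1 with the hydrogen H1 and a second nitrogen that bears a hydroxyl group. C7 is a ring methylene joined directly to C3. The product is the open chain `[H]/N=C(\CCC(C)C)NO`.

Comparing the two sides gives the bookkeeping. C7-C3 breaks and the small ring opens. C6-C7 forms and ties the freed methylene to the internal alkene carbon. N1-H1 breaks, and C8-H1 forms at the alkene terminus. C3-N1 rises to a double bond, and C6-C8 drops to a single bond. The reacting atoms form a ring of six atoms at the transition state.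

A forecaster who saw only these structures pictured six electrons moving round that ring. The forecaster reasoned that an unactivated alkene and a hydrogen coming from nitrogen would keep the barrier up, and it reasoned that the two nitrogens on C3 would bring it down again by supporting positive character there. The forecaster argued that delivery of H1 to the terminal carbon looks like protonation of an alkene, so the hydrogen should move ahead of the carbon-carbon bond. Within that transfer the forecaster expected N1-H1 to give way before C8-H1 builds up, since the distance to C8 would still be long when the hydrogen starts to leave. The forecaster thought that the breaking bonds would be only partly developed at the top, so the transition state should sit midway. It also expected the path to split into a hydrogen-transfer phase and a following phase of ring opening and carbon-carbon bond closure.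

Now to the calculation, and two conventions come with it. For the energies, barriers are counted from the complex of the two partners; unless something else is named they are given in electronic energy, in the gas phase, at B3LYP-D3(BJ)/def2-SVP. For the bonding, the bond orders are of Wiberg's kind, in the IAO basis and the charges are IAO charges.

The place to look is the top of the hill, with an eye on all four bonds at once: 48% into the stretch of the path in which the bonds change, the electronic energy at B3LYP-D3(BJ)/def2-SVP in the gas phase stands at 45.4 kcal/mol above the complex of the two partners; C8-H1 is 1.60 Å long (bond order 0.26), C6-C7 is 2.34 Å long (0.39), N1-H1 is 1.14 Å long (0.64), C7-C3 is 2.15 Å long (0.32). The forecast that the hydrogen would move ahead of the carbon-carbon bond does not hold at the summit: by bond order, C6-C7 is further along than C8-H1. On the location of that summit, the blind forecast that the transition state would be central holds: judged by how far the bond changes have come, the transition state is central.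

How high is it? The path itself shows a 45.4 kcal/mol barrier in electronic energy above the complex of the two partners at B3LYP-D3(BJ)/def2-SVP in the gas phase. A single-point energy on the same geometry gives a 55.8 kcal/mol barrier in electronic energy above the complex of the two partners at ωB97M-V/def2-TZVP//B3LYP-D3(BJ)/def2-SVP in the gas phase. Regarding the height, the blind forecast of 32.0 kcal/mol for the barrier in electronic energy above the complex of the two partners at B3LYP-D3(BJ)/def2-SVP in the gas phase lies 13.4 kcal/mol under the calculated value.

Which bond moves ahead of the hydrogen? As for the ring bond and the new bond to hydrogen, along the path C8-H1 lags behind C7-C3. The amino side tells its own part: along the path N1-H1 lags behind C7-C3. For the two ends of the hydrogen transfer, the blind forecast that N1-H1 would change before C8-H1 along the path stays open: the calculation does not settle it. The forecast that the path would run in two stages does not hold: the path runs in one stage.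

What is left is the product end, where the thing to check is how the new carbon-carbon bond and the opened ring stand: 99% into the stretch of the path in which the bonds change, the electronic energy at B3LYP-D3(BJ)/def2-SVP in the gas phase stands at 4.5 kcal/mol below the complex of the two partners; C8-H1 is 1.10 Å long (bond order 0.90), C6-C7 is 1.82 Å long (0.94), N1-H1 is 1.87 Å long (0.06), C7-C3 is 2.34 Å long (0.03).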